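What could the forecaster see, and what was hidden? It saw the drawn reaction, `[H]/N=[C:3]1/[NH:4][C:8]1(C(=C)C)[CH3:1]>>[H]/N=[C:3]([CH3:1])\[C:8](C(=C)C)=[N:4]/[H]`, the list of bonds that change, the method and the medium. It saw no energy, no length and no bond order.

What do the drawings themselves say? In the reactant `[H]/N=[C:3]1/[NH:4][C:8]1(C(=C)C)[CH3:1]` the atoms C3, N4 and C8 close a ring of three atoms. C3 carries an imine nitrogen outside the ring. C8 carries the methyl carbon C1 and an isopropenyl group. In the product `[H]/N=[C:3]([CH3:1])\[C:8](C(=C)C)=[N:4]/[H]` the ring is gone. C1-C3 forms, C1-C8 breaks and C3-N4 breaks. C8-N4 rises to a double bond. The four reacting atoms make a ring of four at the transition state.

How did the forecaster get from this to a barrier? The forecaster reasoned that a methyl shift between neighbouring carbons in a neutral molecule is costly, because the migrating carbon would have to bridge both partners. It thought that opening the small ring would pay back part of that cost. It reasoned that positive character building at C3 and at C8 would help as well, and it thought the isopropenyl group would steady C8 as the methyl departs. The forecaster concluded that the barrier would stay within ordinary thermal reach.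

And the look of the saddle point? The forecaster argued that ring opening and methyl shift would both have to be advanced before the new double bond could form. It thought that a strongly energy-releasing step would pull the saddle point back toward the reactant. The forecaster judged the balance of the two to be a central transition state. It pictured the methyl about equidistant from C8 and C3, and it expected C3-N4 to be stretched to about the same length as C1-C3.

What has to be known first? Where the atoms stand. The calculation gives C1-C3 at 2.15 Å and C1-C8 at 1.85 Å and C3-N4 at 2.41 Å at the transition state. The methyl, which the forecaster pictured about equidistant, thus sits nearer to C8 than to C3. How much bonding goes with those lengths? A convention comes before the answer: the charges are IAO charges and the bond orders are of Wiberg's kind, in the IAO basis, at B3LYP-D3(BJ)/def2-SVP on the data set's geometries. The saddle point then shows C1-C3 with a bond order of 0.31 at the transition state, C1-C8 with a bond order of 0.52 and C3-N4 with a bond order of 0.26. The bond that becomes the new imine appears as C8-N4 with a bond order of 1.40. How far has each bond changed? For the ring bond, C3-N4 stands at 80% of its change in bond order. For the methyl carbon, C1-C3 stands at 31% of its change in bond order, and C1-C8 stands at 49% of its change in bond order. Over the set, the three forming and breaking bonds have made 53% of their change in bond order on average. Where does the charge sit? The calculation puts 0.24 e on C3 and 0.15 e on C8.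

How high, and on what footing? For the energies, the level is B3LYP-D3/TZVP in the gas phase and the energies are given in electronic energy, unless something else is named; a barrier is counted from the reactant as the data set optimised it on its own. Bond orders and charges are ours, at B3LYP-D3(BJ)/def2-SVP on the geometries of the RGD1 data set; the energies are that set's own, at B3LYP-D3/TZVP; the set assigned the saddle point to this reaction with a trained classifier, and it reports no path followed from it at a DFT level. The calculation gives a barrier of 61.8 kcal/mol in electronic energy at B3LYP-D3/TZVP in the gas phase (above the reactant as the data set optimised it on its own). What does the step return? The calculation gives a reaction energy in electronic energy at B3LYP-D3/TZVP in the gas phase (between the molecules of the two sides, each as the data set optimised it on its own) that comes to -24.3 kcal/mol. For the way back it gives a reverse barrier in electronic energy at B3LYP-D3/TZVP in the gas phase (above the product as the data set optimised it on its own) that comes to 86.1 kcal/mol.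

Now item by item. On the position of the saddle point: the blind forecast that the transition state would be central holds: the saddle point is central. On the forming bond: the blind forecast of 2.05 Å for C1-C3 at the transition state is 0.10 Å shorter than the calculated value and counts as a hit. On the ring bond: the forecast of 2.05 Å for C3-N4 is 0.36 Å shorter than the calculated value. On the height: the blind forecast of 33.0 kcal/mol for the barrier in electronic energy at B3LYP-D3/TZVP in the gas phase (above the reactant as the data set optimised it on its own) lies 28.8 kcal/mol under the calculated value.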